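On seeing `c1cccc2c1n(C(C)C)cc2C(=O)C(N[c:5]1[cH:2][c:9](ncc1)OC)=O.[CH3:8]>>CC(C)n1cc(C(C(=O)N[C:5]2[C@H:2]([C:9](=NC=C2)OC)[CH3:8])=O)c2ccccc12` the forecaster thought of a methyl radical adding to an aromatic carbon of a substituted pyridine ring. What happens here is an attack of a small carbon radical on a ring carbon of a six-membered aromatic ring.

I read the drawing for myself. The ring has six members, one of them nitrogen. C9 bears the methoxy group. C5 bears the amide nitrogen. C2 lies between them and bears one hydrogen. C2-C8 is the bond that forms. In the product C2 has four neighbours: C5, C9, C8 and a hydrogen. As drawn there, C2-C5 and C9-C2 are single bonds. I commit to that and go on.

Now the forecaster's reasoning. The forecaster reasoned that the main cost would be a partial loss of aromatic character in the ring. It argued that the new carbon-carbon sigma bond would offset that cost. The step should release energy overall, yet it should still need a barrier. Spin in the adduct was expected to land on C5 and C9. The nitrogen and oxygen lone pairs on those groups should then stabilize the developing radical. The forecaster mistakenly thought the ring nitrogen should accept some delocalization too, but that nitrogen is meta to C2, and the spin spreads to the ortho and para carbons. The forecaster thought polar assistance would be slight. It reasoned that C2 would be electron-rich from the two donors and that the methyl radical would be weakly nucleophilic. The forecaster judged that the distant ketoamide and indole would have little direct influence. The forecaster concluded that the groups next to C2 would help the barrier a little. It reasoned that the transition state should be early because the addition should release energy. The forming bond should then stay long at that point.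

Now I need an energy, and the measure is gas-phase electronic energy, from the isolated molecules. The source of the energies and coordinates is the neural network potential OrbMol v2.

How high is the climb? The calculation yields a barrier of 7.1 kcal/mol. The blind forecast of 8.0 kcal/mol for the barrier proved 0.9 kcal/mol too high. A single initial conformer underlies the barrier.

For the whole step I have a -21.9 kcal/mol reaction energy, between the separate, relaxed molecules of both sides.

I take the ring bonds at C2 next. The optimised geometry shows a C2-C5 distance of 1.38 Å at the path's reactant end and a C9-C2 distance of 1.39 Å in the path's first minimum. Moving on, I note C2-C5 measuring 1.41 Å in the transition state and a C9-C2 distance of 1.42 Å at the saddle. Then I note a C2-C5 separation of 1.50 Å at the path's product end and a C9-C2 distance of 1.50 Å at the path's product end.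

Now the new bond itself. The adduct has a C2-C8 length of 1.54 Å at the product end. The saddle point has a C2-C8 separation of 2.23 Å at the transition state. The guess of 2.31 Å for C2-C8 ended up 0.08 Å too long. The potential imitates ωB97M-V in def2-TZVPD. The energy of the separated reactants was raised by four tenths of a kcal/mol, to match DFT on related steps.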